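Read as drawn, the diene `CS/[CH:8]=[CH:2]/[CH:6]=[CH2:9]` carries a methylthio group on its terminal carbon C8, while the other terminus, C9, is an unsubstituted methylene end. In the acrylate `COC(=O)[CH:7]=[CH2:3]` the ester group sits on C7, and C3 is the free methylene end. The product `COC(=O)[C@H:7]1[CH2:9][CH:6]=[CH:2][C@@H:8](SC)[CH2:3]1` is a cyclohexene. C9-C7 forms and C8-C3 forms, C9-C6, C2-C8 and C7-C3 each drop to a single bond, and C6-C2 rises to a double bond. Sulfur and ester thereby stand on ring carbons separated by C3. At the transition state the reacting atoms form a ring of six atoms, in the endo arrangement, with the ester carbonyl group s-cis to the reacting C7-C3 double bond.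

The forecaster reasoned that the sulfur lone pair would raise the diene's highest occupied level and that the ester would lower the acrylate's lowest empty level. It reasoned that this orientation of the two groups should be the electronically poorer one and should cost something against the alternative. The exchange of two pi bonds for two sigma bonds was expected to release a good deal of energy.

A convention is needed before any value: unless something else is named, an energy here is an electronic energy at ωB97M-V/def2-TZVP on geometries from B3LYP-D3(BJ)/def2-SVP in the gas phase, and a barrier is counted from the separated molecules. For this saddle point the calculation gives a 16.8 kcal/mol barrier in electronic energy above the separated molecules at ωB97M-V/def2-TZVP//B3LYP-D3(BJ)/def2-SVP in the gas phase. The blind forecast of 18.5 kcal/mol for the barrier in electronic energy above the separated molecules at ωB97M-V/def2-TZVP//B3LYP-D3(BJ)/def2-SVP in the gas phase was 1.7 kcal/mol too high, which counts as a hit. On the energy of the whole step, the blind forecast of -36.0 kcal/mol for the reaction energy in electronic energy between the separate, relaxed molecules of the two sides at ωB97M-V/def2-TZVP//B3LYP-D3(BJ)/def2-SVP in the gas phase was 9.6 kcal/mol too high.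

The same saddle point carries other values once the kind of energy is changed. With vibrational corrections, going from electronic energy to electronic energy with zero-point energy at B3LYP-D3(BJ)/def2-SVP in the gas phase raises the barrier, counted from the separated molecules, by 2.2 kcal/mol. For the enthalpy, going from electronic energy to enthalpy at B3LYP-D3(BJ)/def2-SVP in the gas phase raises the barrier, counted from the separated molecules, by 1.1 kcal/mol. Next comes a 33.1 kcal/mol barrier in free energy (harmonic, 1 atm) above the separated molecules at ωB97M-V/def2-TZVP//B3LYP-D3(BJ)/def2-SVP in the gas phase. In the treatment of low modes after Grimme, each vibration's entropy lies between that of a harmonic oscillator and that of a free rotor, closer to the rotor the softer the vibration, while zero-point energy and enthalpy stay harmonic. With it one obtains a 33.5 kcal/mol barrier in free energy (low modes after Grimme, 1 atm) above the separated molecules at ωB97M-V/def2-TZVP//B3LYP-D3(BJ)/def2-SVP in the gas phase. Changing the standard state of the harmonic value leaves a 31.2 kcal/mol barrier in free energy (harmonic, 1 M) above the separated molecules at ωB97M-V/def2-TZVP//B3LYP-D3(BJ)/def2-SVP in the gas phase.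

The remaining choice is the starting point of the count. Taken from the other zero, the climb is a 21.6 kcal/mol barrier in electronic energy above the complex of the two partners at ωB97M-V/def2-TZVP//B3LYP-D3(BJ)/def2-SVP in the gas phase.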